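Let us begin with what the forecaster could see: the two structures, the bonds that change, the level, the medium and what was asked. Not one number of the calculation was in its hands. We put the step on the board: `CC[C:1](C)=[N+:8]=[N-:4].CO[C:5]#[C:9]C>>CC[C@@:1]1(C)[N:8]=[N:4][C:9](C)=[C:5]1OC`. The step drawn here, read from left to right, is a 1,3-dipolar cycloaddition of a diazo compound to an alkyne. Partner A is `CC[C:1](C)=[N+:8]=[N-:4]`, which bears C1, N4 and N8, and partner B is `C[C:9]#[C:5]OC`, which bears C5 and C9.

Let us read the drawing together. C1 carries a methyl group and an ethyl group, and it starts the chain of C1, N8 and N4. On the alkyne, C5 carries the methoxy group and C9 carries a methyl group. Two bonds form, C1-C5 and N4-C9, and the drawn product has a five-membered ring of C1, N8, N4, C9 and C5. C1-N8 drops to a single bond. C5-C9 drops to a double bond.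

Now we follow the forecaster. The forecaster reasoned that C1 with its two alkyl groups would be strongly electron-rich. It reasoned that the methoxy group on C5 would push electron density through the triple bond onto C9. That should leave C5 relatively positive. The forecaster expected C1 to attack C5 and N4 to close onto C9 with a lag. The forecaster expected unequal forming bonds at the saddle point, with C1-C5 the shorter and N4-C9 still long.

The forecaster argued that both partners would be electron-rich, so the orbital match should be poor. The forecaster judged that the alkyne would be a modestly reactive partner as well. The forecaster inferred a barrier well above those of a diazo compound meeting an electron-poor alkene. The forecaster reasoned that a strongly exothermic step should have a transition state that is not late. The forecaster concluded that the transition state would be central.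

We turn to the calculation. The saddle point comes with a single imaginary frequency of 405i cm-1, and the path has a single stage.

On the carbon side of the ring, the optimised structure has a C1-C5 distance of 2.24 Å at the transition state. The forecast of 2.25 Å for C1-C5 is 0.01 Å longer than the calculated value and counts as a hit. Across the ring on the nitrogen side we read an N4-C9 distance of 2.45 Å. The forecast of 2.60 Å for N4-C9 is 0.15 Å longer than the calculated value and counts as a hit. For scale, the closed ring has a C1-C5 distance of 1.51 Å at the product end of the path and an N4-C9 distance of 1.43 Å.

We look next at the motion along the imaginary mode. C1-C5 makes up 61% of the stretching of the two forming bonds in the imaginary mode, and N4-C9 makes up 39% of the stretching of the two forming bonds in the imaginary mode.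

Energies come next, and we fix what they mean. Unless something else is named, an energy here is an electronic energy at ωB97X-D/def2-TZVP on geometries from B3LYP-D3(BJ)/def2-SVP in the gas phase, and a barrier is counted from the complex of the two partners. From end to end the calculation has a reaction energy in electronic energy between the minima at the two ends of the path at ωB97X-D/def2-TZVP//B3LYP-D3(BJ)/def2-SVP in the gas phase that comes to -61.6 kcal/mol. How high is the climb between those ends? In the calculation, with the saddle point and the minima on both sides kept as optimised at B3LYP-D3(BJ)/def2-SVP, the barrier in electronic energy above the complex of the two partners in the gas phase comes to 14.3 kcal/mol at B3LYP-D3(BJ)/def2-SVP, 14.5 kcal/mol at M06-2X/6-31G(d), 14.3 kcal/mol at PBE0-D3(BJ)/def2-TZVP, 15.3 kcal/mol at ωB97M-V/def2-TZVP and 18.0 kcal/mol at ωB97X-D/def2-TZVP. The blind forecast of 19.0 kcal/mol for the barrier in electronic energy above the complex of the two partners at ωB97X-D/def2-TZVP//B3LYP-D3(BJ)/def2-SVP in the gas phase lies 1.0 kcal/mol over the calculated value and counts as a hit.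

Now we write the electrons on the board. Charges are IAO charges and bond orders are Wiberg bond orders in the IAO basis, at B3LYP-D3(BJ)/def2-SVP. Partner A has given up 0.13 e of charge at the transition state, and partner B has taken up 0.13 e of charge at the transition state.

How far have the bonds come at the top of the climb? The forming pair stands at C1-C5 with a bond order of 0.26 at the transition state and N4-C9 with a bond order of 0.20. The bonds already present in the partners stand at C1-N8 with a bond order of 1.29, C5-C9 with a bond order of 2.45 and N8-N4 with a bond order of 2.29. In terms of change, C1-C5 has made 27% of its change in bond order, and N4-C9 has made 18% of its change in bond order. The calculation adds a synchronicity of 0.80 at the transition state. For the pair, the two forming bonds have made 22% of their change in bond order on average at the transition state.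

Where on the path does that place the saddle point? The blind forecast that the transition state would be central does not hold: the saddle point is early.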